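In `C=[N:4][CH2:1][CH:2](N)[OH:8]>>C=[N:4][CH:2](N)[CH2:1][OH:8]`, C2 carries the hydroxyl oxygen O8, a primary amino group and one hydrogen, and its direct neighbour C1 is a methylene carbon bound to N4. N4 is the nitrogen of a carbon-nitrogen double bond that ends in a terminal methylene group, and it bears no hydrogen. The bonds that change in this step: a carbon-nitrogen bond forms, a carbon-oxygen bond forms, a carbon-nitrogen bond breaks and a carbon-oxygen bond breaks; the members of its class, steps that start from one molecule, drawn from two public data sets and recomputed here, share this pattern. Of a structure only the changing bonds, and which of them have an atom in common, decide on membership; 10 non-hydrogen atoms is the largest member's size. The reactant is an open chain of six non-hydrogen atoms, branched at C2, with no formal charge on any atom. C2 bears four different substituents, and the drawing specifies no configuration there. N4 and O8 stand on adjacent carbons, one on each. Two bonds break in this one step, C1-N4 and C2-O8. At the saddle point C1, C2, N4 and O8 form a ring of four atoms. The product `C=[N:4][CH:2](N)[CH2:1][OH:8]` is an open chain, and its new bonds are C2-N4 and C1-O8: C2 now bears N4, the amino group and one hydrogen, and C1 is a methylene carbon bearing the hydroxyl group through O8. Counted from the minimum at the reactant end of the path: electronic energies, gas phase, geometries from B3LYP-D3(BJ)/def2-SVP throughout. +5.0 kcal/mol: by so much this step's barrier moves from B3LYP-D3(BJ)/def2-SVP, 87.6 kcal/mol, to ωB97M-V/def2-TZVP, 92.6 kcal/mol. Over 107 steps of the class, computed alike, that change has a median of +1.4 kcal/mol; its middle eight tenths run from -1.9 kcal/mol to +6.9 kcal/mol: this step lies inside that span. Here the allowance outweighs the class's median move, +1.4 kcal/mol; what carries over to a next step computed alike is the barrier at B3LYP-D3(BJ)/def2-SVP plus the class's median, with an allowance of 5.5 kcal/mol, as an estimate of the barrier at ωB97M-V/def2-TZVP: in the class itself that held for eight of ten or more of the steps. With nothing added this step's barriers at B3LYP-D3(BJ)/def2-SVP and at ωB97M-V/def2-TZVP lie 5.0 kcal/mol apart; the sum with the median, 89.0 kcal/mol, is 3.6 kcal/mol off, within the allowance. This step is one of the 107 steps counted.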